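This lactone can split two ways: which bonds go on each path, and how high is each barrier?

Let us begin with the drawing, `O=[C:2]1[CH2:1][C@:9](c2ccoc2)(C(F)(F)F)[O:3]1`. It is a ring of four atoms, closed by an ester link. C9 carries two groups outside the ring, a furyl ring and a trifluoromethyl group. Inside the ring, C9 is bonded to O3 on one side and to C1 on the other. C1 is a methylene carbon that links C9 to C2. C2 is the carbonyl carbon of the ester group: it bears a doubly bonded oxygen outside the ring and is bonded to O3 within it.

A ring of this kind has two pairs of opposite bonds, and each pair gives one way of cutting it. Cut one pair and carbon dioxide leaves; cut the other and a ketene leaves.

Written out with its labels, the loss of carbon dioxide is `O=[C:2]1[CH2:1][C@:9](c2ccoc2)(C(F)(F)F)[O:3]1>>O=[C:2]=[O:3].FC(F)(F)[C:9](c1ccoc1)=[CH2:1]`. On the carbon dioxide path C1-C2 breaks and C9-O3 breaks, while C1-C9 rises to a double bond and O3-C2 rises to a double bond. C2 leaves with both of its oxygens as `O=C=O`. The furyl ring and the trifluoromethyl group stay on C9, which is left in the alkene `C=C(c1ccoc1)C(F)(F)F`.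

The loss of a ketene is `O=[C:2]1[CH2:1][C@@:9](c2ccoc2)(C(F)(F)F)[O:3]1>>O=[C:2]=[CH2:1].FC(F)(F)[C:9](c1ccoc1)=[O:3]`. The lactone is drawn here as the mirror image of the one above, but either enantiomer can take either path. On the ketene path C1-C9 breaks and O3-C2 breaks, while C1-C2 rises to a double bond and C9-O3 rises to a double bond. C1 and C2 leave as the ketene, `C=C=O`. C9 keeps its two groups and holds O3 as the carbonyl oxygen of the ketone `O=C(c1ccoc1)C(F)(F)F`.

What would one expect from these structures alone? The forecaster reasoned that carbon dioxide would be an exceptionally stable product. It expected the alkene beside it to gain from conjugation with the furyl ring. The forecaster thought that the ketene would be a reactive cumulene. It judged that the trifluoromethyl ketone would be an uncomfortable partner for the ketene. The forecaster argued that this large advantage in driving force should be felt in the barrier. The furyl ring should also support partial positive character at C9 on the carbon dioxide path. The ketene path would have to break the strong bond between two carbons, and the forecaster reasoned that the carbon-oxygen bond C9-O3 would be weaker. The forecaster expected that the loss of carbon dioxide would have the lower barrier, and that a clear gap would separate the two barriers.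

Energies are given in electronic energy at ωB97M-V/def2-TZVP//B3LYP-D3(BJ)/def2-SVP in the gas phase, unless something else is named, and a barrier is counted from the reactant at its lowest located minimum. The blind forecast that the loss of carbon dioxide path would have the lower barrier holds: the barrier in electronic energy above the reactant at its lowest located minimum at ωB97M-V/def2-TZVP//B3LYP-D3(BJ)/def2-SVP in the gas phase on the loss of carbon dioxide path, 41.8 kcal/mol, is lower than that on the loss of a ketene path, 58.0 kcal/mol. On the size of the gap, the blind forecast of 12.0 kcal/mol for the gap by which the loss of carbon dioxide path would lie below the other, both barriers taken in electronic energy above the reactant at its lowest located minimum at ωB97M-V/def2-TZVP//B3LYP-D3(BJ)/def2-SVP in the gas phase, came out 4.2 kcal/mol too small.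

Now trace each path to its transition state. The bond orders are of Wiberg's kind, in the IAO basis, at B3LYP-D3(BJ)/def2-SVP. Start with the two bonds that break as carbon dioxide leaves: C1-C2 stands at 34% of its change in bond order at the transition state of the loss of carbon dioxide path, and C9-O3 stands at 83% of its change in bond order. C9-O3 is further along than C1-C2 at the transition state of the loss of carbon dioxide path. Take the ketene path next, with its own pair of breaking bonds: C1-C9 stands at 69% of its change in bond order at the transition state of the loss of a ketene path, and O3-C2 stands at 49% of its change in bond order.

Put the two paths side by side. The loss of carbon dioxide path is favoured over the loss of a ketene path, of the paths computed, and the barrier in electronic energy above the reactant at its lowest located minimum at ωB97M-V/def2-TZVP//B3LYP-D3(BJ)/def2-SVP in the gas phase of the loss of carbon dioxide path lies 16.2 kcal/mol below that of the loss of a ketene path.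

How do the two transition states compare? The mean share of their change in bond order that the two breaking bonds have made at the transition state of the loss of a ketene path, 59%, and that at the transition state of the loss of carbon dioxide path, 58%, are about the same. A second measure is the synchronicity: the synchronicity at the transition state of the loss of carbon dioxide path, 0.58, is smaller than that at the transition state of the loss of a ketene path, 0.83. As for position along the path, the transition state is central in both paths.

Turn then to the separate molecules on the two product sides: the reaction energy in electronic energy between the separate, relaxed molecules of the two sides at ωB97M-V/def2-TZVP//B3LYP-D3(BJ)/def2-SVP in the gas phase on the loss of a ketene path, 30.5 kcal/mol, is higher than that on the loss of carbon dioxide path, -10.5 kcal/mol. For the final comparison, go back to the barriers: the barrier in electronic energy above the reactant at its lowest located minimum at B3LYP-D3(BJ)/def2-SVP in the gas phase on the loss of carbon dioxide path, 33.7 kcal/mol, is lower than that on the loss of a ketene path, 50.8 kcal/mol.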